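Which bonds have to be made and broken in `NC[CH:8]([OH:4])[CH3:7].[H]/[N:5]=[N:2]/[H]>>[NH2:5][NH:2][CH3:7].NC[CH:8]=[O:4]`? N5-H4 and C7-N2 are the new bonds, while O4-H4 and C8-C7 break. C8-O4 rises to a double bond, and N2-N5 drops to a single bond. H4 passes from O4 to N5, and the methyl carbon C7 passes from C8 to N2 with its three hydrogens. The aminomethyl arm on C8 stands outside the list of changing bonds. C8 ends as the carbonyl carbon of `NCC=O`, and C7 as the methyl carbon of `CNN`.

What shape do the reacting atoms take at the transition state? At the saddle point they form a ring of six atoms: O4, H4, N5, N2, C7 and C8.

Where do the structures come from? The saddle point and the minima on both sides were optimised at B3LYP-D3(BJ)/def2-SVP. Every other level named below is a single point on those geometries.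

How high is the saddle point, and what separates the two sides of the step? Barriers are counted from the separated molecules; unless something else is named they are given in electronic energy, in the gas phase, at B3LYP-D3(BJ)/def2-SVP. The climb comes out as a barrier of 51.7 kcal/mol in electronic energy above the separated molecules at B3LYP-D3(BJ)/def2-SVP in the gas phase. Beside it the calculation places a reaction energy of -1.2 kcal/mol in electronic energy between the separate, relaxed molecules of the two sides at B3LYP-D3(BJ)/def2-SVP in the gas phase.

What part does the dispersion term play in that barrier? At B3LYP-D3(BJ)/def2-SVP, in electronic energy, the D3(BJ) dispersion term lowers the barrier, counted from the separated molecules, by 5.4 kcal/mol.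

What remains with that term left out? On the same geometries the calculation yields a barrier of 57.1 kcal/mol in electronic energy above the separated molecules at B3LYP/def2-SVP//B3LYP-D3(BJ)/def2-SVP in the gas phase. For the two sides of the step it comes to a reaction energy of -2.6 kcal/mol in electronic energy between the separate, relaxed molecules of the two sides at B3LYP/def2-SVP//B3LYP-D3(BJ)/def2-SVP in the gas phase.

Two levels remain, and each brings another functional and another basis set at once. What does the first of them give for the step? On those geometries it yields a barrier of 67.8 kcal/mol in electronic energy above the separated molecules at M06-2X/def2-TZVP//B3LYP-D3(BJ)/def2-SVP in the gas phase. Next to that barrier stands a reaction energy of 0.3 kcal/mol in electronic energy between the separate, relaxed molecules of the two sides at M06-2X/def2-TZVP//B3LYP-D3(BJ)/def2-SVP in the gas phase. How large is the shift against the level of the optimisation? Going from B3LYP-D3(BJ)/def2-SVP to M06-2X/def2-TZVP//B3LYP-D3(BJ)/def2-SVP, in electronic energy in the gas phase, raises the barrier, counted from the separated molecules, by 16.1 kcal/mol.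

And the last level? The climb there comes out as a barrier of 67.7 kcal/mol in electronic energy above the separated molecules at ωB97M-V/def2-TZVP//B3LYP-D3(BJ)/def2-SVP in the gas phase. The two sides of the step are separated by a reaction energy of 0.7 kcal/mol in electronic energy between the separate, relaxed molecules of the two sides at ωB97M-V/def2-TZVP//B3LYP-D3(BJ)/def2-SVP in the gas phase. What shift does this level carry against the level of the optimisation? Going from B3LYP-D3(BJ)/def2-SVP to ωB97M-V/def2-TZVP//B3LYP-D3(BJ)/def2-SVP, in electronic energy in the gas phase, raises the barrier, counted from the separated molecules, by 16.0 kcal/mol.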